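Which bonds form and which break in this step? Look at it: `CC(C)=C[C@@H]1C/C(=C\CC[C:3](C)=[O:2])C(=O)O1.[IrH+:7]<-1<-2<-3<-4<-5([N:5](S(=O)(c6ccc(C)cc6)=O)CC[NH2:6]5)<-[cH]5[cH]1[cH]4[cH-]2[cH]35>>CC(C)=C[C@@H]1C/C(=C\CC[C@H:3](C)[OH:2])C(=O)O1.[Ir+:7]<-1<-2<-3<-45([NH:6]CC[N:5]5S(c5ccc(cc5)C)(=O)=O)<-[cH]5[cH-]4[cH]1[cH]3[cH]52`. By the drawing, C3-H7 and O2-H6 form while Ir7-H7 and N6-H6 break. The step is the reduction of a carbonyl group by an iridium hydride and the amine bound beside it. The organic partner is a ketone: C3 carries a methyl group and O2, and a methylene chain leads from C3 to an alkene on a lactone ring, which also bears an alkenyl group with a pair of methyl groups at its end. The geometries and energies were obtained with OrbMol v2 (a neural network potential).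

What sits on the metal? At the start Ir7 holds cyclopentadienyl and a tosylated ethylenediamine. Nitrogen N5 carries the tosyl group, an ethylene bridge joins it to N6, and N6 carries H6 along with one further hydrogen, while H7 sits on Ir7. How do you read the marks around the metal? An arrow in the drawing marks a ligand atom that lends electrons to the metal, and neighbouring carbons with arrows are held side-on as one unit. Where is the charge? The charges drawn on the metal and on its ring cancel, and the complex is neutral. Do the partners drift apart? The two drawn molecules form one complex at the start and at the end. At the end of the step, C3 carries a methyl group, the former H7 and a hydroxyl group, and its configuration is drawn.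

The drawing leaves the path open, so ask it some questions. What happens to the atoms that leave? In the first minimum Ir7-H7 is 1.58 Å, at the transition state 1.81 Å. In the first minimum N6-H6 is 1.02 Å, at the saddle point 1.25 Å. Where do they arrive? C3-H7 is 1.27 Å in the transition state and 1.10 Å in the second minimum, and O2-H6 is 0.97 Å in the second minimum. Does the hydride finish its trip before the proton sets out? The hydride still bridges metal and carbon at the transition state, nearer to carbon, while the proton is on the move. No length is given for O2-H6 in the transition state, where the method is less certain. What becomes of the carbonyl group? O2-C3 is 1.22 Å in the first minimum, 1.32 Å in the transition state and 1.43 Å in the second minimum. How straight is each hydrogen's path? The angle Ir7-H7-C3 is 146° in the transition state, and the angle N6-H6-O2 measures 164° in the transition structure. And the nitrogens on the metal? In the first minimum Ir7-N6 is 2.13 Å, at the transition state 2.08 Å, in the second minimum 1.93 Å, and Ir7-N5 passes from 2.11 Å in the first minimum to 2.08 Å at the transition state and to 2.01 Å in the second minimum.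

Now turn to the energies. OrbMol v2 aims to copy ωB97M-V/def2-TZVPD; a small network taught at this level on like steps corrected the electronic energies. The electronic energies contain no zero-point energy, while a hydrogen moves in this step. Gas-phase electronic energy is meant, measured from the starting minimum. From the start you climb a barrier of 27.3 kcal/mol. The start is one located arrangement of the partners, in one conformer, which need not be the lowest. The end lies 10.3 kcal/mol above the start. This is one step of the cycle, from a complex taken as already formed.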